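What would a forecaster think first on seeing `COC(=O)[C:8]([C:3](C(C)(C)C)=[CH2:9])=[N+:2]=[N-:6]>>COC(=O)[C:8]1=[C:3](C(C)(C)C)[CH2:9][N:6]=[N:2]1`? The forecaster pictured a diazo group extended by a vinyl group into one conjugated chain.

The step drawn here, read from left to right, is a 1,5-electrocyclisation of a vinyldiazo compound to a 3H-pyrazole.

Before trusting any thought about this step, it pays to read the drawing closely. C8 carries the ester group and the two nitrogens N2 and N6. C3, its neighbour, carries the tert-butyl group and the methylene end C9. Both groups stay where they are on either side of the arrow. The product has a five-membered ring. Its members are C8, C3, C9, N6 and N2. The bond to be made is C9-N6. C3-C8 rises to a double bond, and C9-C3 and C8-N2 each drop to a single bond. C9 starts as the end of a double bond and finishes as a ring carbon bonded to C3 and N6.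

What has to be known beyond the drawing? Three things: how long the new bond is at the saddle point, where that point lies on the path, and how high it stands.

Take the length. The forecaster reasoned that the two ends would have to rotate into overlap before much bonding could develop. It concluded that the forming bond would still be long at the transition state.

Take the position next. The forecaster thought the closure would trade weak conjugation for a strong new bond. It judged the step clearly exothermic. The forecaster concluded that this and the long forming bond would place the transition state early.

Take the height last. The forecaster reasoned that the cost would lie in twisting the conjugated system out of planarity and in pyramidalising C9. It argued that the ester group would work against that cost.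

Now to the calculation, and to the question of whether a true saddle point exists at all. The optimised structure has a single imaginary frequency of 510i cm-1. How long is the forming bond there? The geometry has C9-N6 at 2.14 Å at the transition state. The forecast of 2.25 Å for C9-N6 came out 0.11 Å too long, which counts as a hit. The closed ring has C9-N6 at 1.46 Å at the product end of the path.

Length alone leaves open how much bonding has developed, and that needs a definition: charges are IAO charges and bond orders are Wiberg bond orders in the IAO basis, at B3LYP-D3(BJ)/def2-SVP. The saddle point carries C9-N6 with a bond order of 0.44 at the transition state, and C9-N6 stands at 41% of its change in bond order. What of the neighbouring bonds? The calculation has C3-C8 with a bond order of 1.31 and C9-C3 with a bond order of 1.46. Alongside these stands N2-N6 with a bond order of 2.13. Where on the path does all this put the saddle point? The blind forecast that the transition state would be early does not hold: the saddle point is central.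

Does anything interrupt the path? Along the path the bonds change in one stage. And has charge gathered on the two atoms that meet? The methylene end goes from -0.30 e on C9 at the reactant end of the path to -0.34 e on C9 at the transition state. The terminal nitrogen goes from -0.08 e on N6 at the reactant end of the path to -0.07 e on N6 at the transition state.

Energies come next, and barriers are counted from the reactant at its lowest located minimum; unless something else is named they are given in electronic energy, in the gas phase, at ωB97M-V/def2-TZVP//B3LYP-D3(BJ)/def2-SVP. How does the closed ring stand against the open chain? The calculation arrives at a reaction energy in electronic energy between the separate, relaxed molecules of the two sides at ωB97M-V/def2-TZVP//B3LYP-D3(BJ)/def2-SVP in the gas phase that comes to -12.8 kcal/mol.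

Can a surrounding medium alter the climb? Going from the gas phase to the SMD (solvation model based on density) continuum model of acetonitrile at B3LYP-D3(BJ)/def2-SVP, in electronic energy, lowers the barrier, counted from the reactant at its lowest located minimum, by 1.3 kcal/mol. Going from the gas phase to the SMD (solvation model based on density) continuum model of toluene at B3LYP-D3(BJ)/def2-SVP, in electronic energy, moves the barrier, counted from the reactant at its lowest located minimum, by 0.8 kcal/mol, which counts as about the same.

And how high is the barrier itself, put to several methods? On the geometries optimised at B3LYP-D3(BJ)/def2-SVP, the saddle point's and those of the minima on both sides, the barrier in electronic energy above the reactant at its lowest located minimum in the gas phase comes to 25.8 kcal/mol at B3LYP-D3(BJ)/def2-SVP, 26.2 kcal/mol at B3LYP-D3(BJ)/def2-TZVP, 25.5 kcal/mol at PBE0-D3(BJ)/def2-SVP, 28.5 kcal/mol at ωB97X-D/def2-TZVP and 27.4 kcal/mol at ωB97M-V/def2-TZVP. The blind forecast of 13.0 kcal/mol for the barrier in electronic energy above the reactant at its lowest located minimum at ωB97M-V/def2-TZVP//B3LYP-D3(BJ)/def2-SVP in the gas phase came out 14.4 kcal/mol too low.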